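`O=[S@:6]1[O:1][CH2:7][CH:3]=[CH:5][C@@H:9]1c1ccccc1Cl`

Two bonds have to break, C9-S6 and C7-O1, and the step that breaks them is drawn as `O=[S@:6]1[O:1][CH2:7][CH:3]=[CH:5][C@@H:9]1c1ccccc1Cl>>O=[S:6]=[O:1].Clc1ccccc1/[CH:9]=[CH:5]\[CH:3]=[CH2:7]`. As drawn, from left to right, this step is a retro-hetero-Diels-Alder loss of sulfur dioxide from a sultine to a diene. The reactant `O=[S@:6]1[O:1][CH2:7][CH:3]=[CH:5][C@@H:9]1c1ccccc1Cl` is a six-membered ring of S6, O1, C7, C3, C5 and C9. S6 carries an exocyclic oxygen through a double bond and is joined in the ring to O1 and C9. C7 is a methylene carbon between O1 and C3. C3 and C5 share the ring's carbon-carbon double bond. C9 bears one hydrogen and a benzene ring with chlorine on the position next to the point of attachment, and S6 and C9 are both drawn as stereocentres. Two molecules stand on the product side. One is sulfur dioxide, `O=[S:6]=[O:1]`, with S6 at its centre, and there O1-S6 rises to a double bond. The other is the diene `[CH2:7]=[CH:3]/[CH:5]=[CH:9]\c1ccccc1Cl`, a chain of C7, C3, C5 and C9 with the chlorophenyl group on C9. In this chain C9-C5 rises to a double bond, C3-C7 rises to a double bond, and C5-C3 drops to a single bond. The new C9-C5 double bond is drawn cis, with the chlorophenyl group and C3 on one side of it.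

Both levels are run on one set of geometries, from B3LYP-D3(BJ)/def2-SVP; all energies are electronic energies in the gas phase; reaction energies are differences between the separate, relaxed molecules of the two sides. At M06-2X/def2-TZVP this step's reaction energy is 10.3 kcal/mol; at ωB97M-V/def2-TZVP it is 8.7 kcal/mol; that is a shift of -1.6 kcal/mol. Among the 326 steps counted for this class, the median shift is -2.0 kcal/mol, with eight of ten between -2.5 kcal/mol and -1.1 kcal/mol; among those counted, this step lies inside that span. Given a further step of the class, its reaction energy at M06-2X/def2-TZVP less 2.0 kcal/mol stands for the one at ωB97M-V/def2-TZVP, allowing 0.9 kcal/mol (how far the span above reaches from its median); what the margin covers is the shift's spread among the counted steps, not the error of either level. Applied to this step, the rule turns 10.3 kcal/mol into 8.3 kcal/mol (less 2.0 kcal/mol); the value computed at ωB97M-V/def2-TZVP is 8.7 kcal/mol; the difference, 0.4 kcal/mol, is inside the margin.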